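Start with me at the reactant end of the path, where you have two neutral molecules and every bond stands as drawn. The step in full is `CC[S@:8](=O)C(F)F.C[C:9](=[O:1])[O:4][OH:5]>>CC[S@:8](=O)(C(F)F)=[O:5].C[C:9]([OH:1])=[O:4]`. The step drawn here, read from left to right, is an oxidation of a sulfoxide to a sulfone by a peracid. The barrier is computed for the neutral sulfoxide and the neutral peracid in the gas phase, so it gives no rate, and this step alone does not show how a sulfoxide compares with its sulfide.

Take the left side slowly. S8 carries an ethyl group, a difluoromethyl group and one oxygen, and it has no bond to O5 yet. In the peracid, C9 bears a methyl group, the doubly bonded O1 and the singly bonded O4; O4 is joined to O5, and O5 holds H5. Now read the right side and compare. S8 holds two oxygens, and one of them is O5. The former H5 sits on O1, and C9 is the carbon of the acid group. Name the changes for yourself: two bonds form, S8-O5 and H5-O1, and two break, O5-H5 and O5-O4. In the drawing, O4-C9 rises to a double bond and C9-O1 drops to a single bond. Give O5 your attention. On the left it is bonded to O4 and H5, and on the right it is bonded to S8. So one oxygen passes to sulfur, and one hydrogen crosses to the other oxygen of the acid group.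

Before we set off along the path, here is one convention for the energies: the level here is B3LYP-D3(BJ)/def2-SVP in the gas phase and the kind of energy electronic energy, save where another is named; a barrier is measured from the complex of the two partners. And here is one for the bonds: charges are IAO charges and bond orders are Wiberg bond orders in the IAO basis.

So where does the transition state lie? 43% of the stretch of the path in which the bonds change lies before the transition state. Keep your eye on S8-O5 and O5-O4 at that spot. Once 43% of the stretch of the path in which the bonds change lies behind, the electronic energy at B3LYP-D3(BJ)/def2-SVP in the gas phase has come to 17.3 kcal/mol above the complex of the two partners; S8-O5 measures 2.06 Å (bond order 0.37), H5-O1 measures 1.62 Å (0.16), O5-H5 measures 1.01 Å (0.70), O5-O4 measures 1.82 Å (0.49).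

How high is that summit? In the calculation it is a 17.3 kcal/mol barrier at B3LYP-D3(BJ)/def2-SVP in the gas phase, in electronic energy, above the complex of the two partners, and right beside that stands a 26.3 kcal/mol barrier at ωB97M-V/def2-TZVP//B3LYP-D3(BJ)/def2-SVP in the gas phase, in electronic energy, above the complex of the two partners.

And how far have the four bonds come there? At the transition state the four forming and breaking bonds stand, on average, at 27% of their change in bond order; under 40% counts as early and over 60% as late, so it is early; the per cent of the stretch measures something else, the place on the way. Which has come further at that spot, O5-O4 or S8-O5? At the transition state, O5-O4 is further along than S8-O5.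

Do the bonds change together or one after the other? Along the path S8-O5 lags behind O5-O4, and along the path O5-O4 changes before O5-H5. Along the path H5-O1 and O5-H5 change together, and along the path the bonds change in one stage.

Where does H5 stand beyond the transition state? Once 97% of the stretch of the path in which the bonds change lies behind, the electronic energy at B3LYP-D3(BJ)/def2-SVP in the gas phase has come to 23.7 kcal/mol below the complex of the two partners; S8-O5 measures 1.63 Å (bond order 1.01), H5-O1 measures 1.00 Å (0.69), O5-H5 measures 1.59 Å (0.16), O5-O4 measures 2.27 Å (0.03). The path goes on beyond the point at 97% of that stretch: the energy there is still 35.5 kcal/mol above the minimum at the product end of the path. The calculation gives a reaction energy of -59.2 kcal/mol at B3LYP-D3(BJ)/def2-SVP in the gas phase, in electronic energy, between the minima at the two ends of the path. Oxidised sulfur needs a larger basis than def2-SVP. With the geometries unchanged, a better level, ωB97M-V/def2-TZVP, gives this step a reaction energy of -73.9 kcal/mol.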